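A: Here is the step as drawn: `C/[C:9](=[N:4]\c1ccoc1)[O:8][c:1]1ccccc1>>C[C:9]([N:4](c1ccoc1)[c:1]1ccccc1)=[O:8]`. C9 carries a methyl group, a double bond to N4 and a single bond to O8. N4 carries a furan ring, and O8 carries a phenyl ring through C1.

B: Which ring atoms count here?

A: The furan ring has five ring atoms and the phenyl ring six. Of all these ring atoms, only C1 has a bond that changes.

B: And the bonds at C1?

A: C1-N4 forms and C1-O8 breaks. The phenyl ring ends up on N4. In the drawing, O8-C9 rises to a double bond and C9-N4 drops to a single bond.

The step drawn here, read from left to right, is a Chapman rearrangement.

B: What would one expect from the structures alone?

A: The forecaster pictured a nucleophilic aromatic substitution, with N4 attacking C1 through a cyclic arrangement of N4, C9, O8 and C1. The forecaster reasoned that the lone pair on N4 would be only a modest nucleophile. It reasoned that the phenyl ring would have no electron-withdrawing group to stabilize negative charge at C1.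

B: And the height of the climb?

A: The forecaster reasoned that both would make the climb a hard one.

B: And the sequence at C1?

A: The forecaster reasoned that N4 would bond to C1 first, and that O8 would leave only after that. It reasoned that the path would run in two stages, addition-like and then elimination-like. The forecaster reasoned that formation would be ahead of cleavage at the saddle point, and it judged that the transition state would be central.

B: Now the calculation.

A: What follows is electronic energy at B3LYP-D3(BJ)/def2-SVP in the gas phase wherever nothing else is named, with each barrier counted from the minimum at the reactant end of the path. Bond orders are Wiberg bond orders in the IAO basis and charges are IAO charges.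

B: Where do C1, N4 and O8 stand on the path?

A: At 3% of the stretch of the path in which the bonds change the electronic energy at B3LYP-D3(BJ)/def2-SVP in the gas phase is 20.1 kcal/mol above the minimum at the reactant end of the path, with C1-N4 at 2.22 Å (bond order 0.06), C1-O8 at 1.44 Å (0.92).

B: Where does the transition state lie?

A: The transition state lies at 45% of the stretch of the path in which the bonds change.

B: How high is that saddle point?

A: The climb comes out as a barrier in electronic energy above the minimum at the reactant end of the path at B3LYP-D3(BJ)/def2-SVP in the gas phase that comes to 41.9 kcal/mol. Beside it stands a barrier in electronic energy above the minimum at the reactant end of the path at ωB97M-V/def2-TZVP//B3LYP-D3(BJ)/def2-SVP in the gas phase that comes to 42.9 kcal/mol. The blind forecast of 42.0 kcal/mol for the barrier in electronic energy above the minimum at the reactant end of the path at B3LYP-D3(BJ)/def2-SVP in the gas phase lies 0.1 kcal/mol over the calculated value and counts as a hit. On the place of the saddle point, the blind forecast that the transition state would be central holds: judged by how far the bond changes have come, the transition state is central.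

B: Do the two bonds change together or one after the other?

A: C1-N4 reaches half of its change at 46% of the stretch of the path in which the bonds change, and C1-O8 reaches half of its change at 47% of that stretch. The blind forecast that C1-N4 would change before C1-O8 along the path stays open: the calculation does not settle it. As for the shape of the path, the forecast that the path would run in two stages does not hold: along the path the bonds change in one stage.

B: And C1-N4 with C1-O8 beyond the transition state?

A: At 73% of the stretch of the path in which the bonds change the electronic energy at B3LYP-D3(BJ)/def2-SVP in the gas phase is 23.6 kcal/mol above the minimum at the reactant end of the path, with C1-N4 at 1.63 Å (bond order 0.84), C1-O8 at 2.05 Å (0.14). At 73% of that stretch the path is not yet at its end: the energy there lies 39.8 kcal/mol above the minimum at the product end of the path. The calculation gives a -16.2 kcal/mol reaction energy in electronic energy between the minima at the two ends of the path at B3LYP-D3(BJ)/def2-SVP in the gas phase.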